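`C[c:4]1[n:2][n:11][cH:7][n:1][n:9]1.COC[C:5]#[CH:6]>>COC[C:5]1=[CH:6][C@:4]2(C)[N:2]=[N:11][C@H:7]1[N:1]=[N:9]2`

`C[c:4]1[n:2][n:11][cH:7][n:1][n:9]1.[CH:6]#[CH:5]>>C[C@@:4]12[N:2]=[N:11][C@@H:7]([N:1]=[N:9]1)[CH:5]=[CH:6]2`

The pair shown is made of two reactions of a single class: each time, from left to right as drawn, a Diels-Alder reaction of an azine with an alkyne.

The single change between the two structures is the group on C5: a methoxymethyl group in the methoxymethyl member, a hydrogen in the hydrogen member. On the left-hand side of each reaction stand two molecules: a six-membered ring of four nitrogen atoms and two carbon atoms, and an alkyne. The ring carries a methyl group on C4 and a hydrogen on C7; C5 and C6 are the alkyne carbons. On the right-hand side stands one bicyclic molecule, with C4 and C7 as its bridgeheads and three bridges of two atoms each: N2 and N11, N9 and N1, C6 and C5. In both members, C4-C6 and C7-C5 are the new bonds, and no link between two atoms is gone. C6-C5 drops from a triple to a double bond. C4-N9, N1-C7, C4-N2 and N11-C7 drop to single bonds, while N9-N1 and N2-N11 rise to double bonds. The methoxymethyl group therefore stands directly on an atom whose bonds change: on the left-hand side on a carbon of the triple bond, on the right-hand side on a carbon of the double bond, which also carries the new bond to C7.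

For both members the reaction energy is taken between the separate, relaxed molecules of the two sides, right-hand side less left-hand side; which member has the lower, that is the more negative, reaction energy is said only for differences above 1.0 kcal/mol; gas phase and electronic energy are common to the four reaction energies; reactants and products keep the structures optimised at B3LYP-D3(BJ)/def2-SVP, at whichever level their energy is computed.

At B3LYP-D3(BJ)/def2-SVP, -41.6 kcal/mol is computed as the reaction energy of the methoxymethyl member, -41.8 kcal/mol as that of the hydrogen member; the two differ by 0.2 kcal/mol: too close to call.

For the reaction energy at B3LYP-D3(BJ)/def2-TZVP the calculation returns -36.0 kcal/mol for the methoxymethyl member and -37.1 kcal/mol for the hydrogen member; the hydrogen member's reaction energy is the lower of the two, by 1.1 kcal/mol.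

Run the hydrogen member's reaction forwards and the methoxymethyl member's backwards, on paper: the energy of that exchange is the hydrogen member's reaction energy less the methoxymethyl member's.

The methoxymethyl member's reaction energy shifts by +5.6 kcal/mol between B3LYP-D3(BJ)/def2-SVP and B3LYP-D3(BJ)/def2-TZVP; the hydrogen member's shifts by +4.7 kcal/mol; the difference reads -0.2 kcal/mol at B3LYP-D3(BJ)/def2-SVP and -1.1 kcal/mol at B3LYP-D3(BJ)/def2-TZVP and so changes by 0.9 kcal/mol.

From 84 reactions of this class 100 pairs were formed and counted: the median shift of a reaction energy is 4.9 kcal/mol in size, the median change of a difference 0.6 kcal/mol; eight in ten differences change by 1.0 kcal/mol or less; of 82 pairs with a lower member at B3LYP-D3(BJ)/def2-SVP, that member is still the lower at B3LYP-D3(BJ)/def2-TZVP in 77, the other one in none, and the call is too close in 5; this pair is one of the pairs counted for the class.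

On a further pair from this class, carry the difference at B3LYP-D3(BJ)/def2-SVP over unchanged; eight times out of ten the difference at B3LYP-D3(BJ)/def2-TZVP lies within 1.0 kcal/mol of that; the ranking is kept in 77 of 82 ranked pairs; for a single reaction energy the median shift is 4.9 kcal/mol: at least twice a difference's 0.6 kcal/mol; the counts compare one setting with the other and give no verdict on either level.

In this pair the difference changes by 0.9 kcal/mol, within the rule's 1.0 kcal/mol; and a ranking is possible at B3LYP-D3(BJ)/def2-TZVP (the hydrogen member lower) but not at B3LYP-D3(BJ)/def2-SVP.

How often such an estimate holds was counted on some computed cases of the class; for further cases it may hold less often.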